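Notes on this one step, as drawn: `c1ccccc1/C=C/[C@@H]1CCC[N:3](C1)CC=C(C)C.[CH3:5][Br:4]>>CC(C)=CC[N@+:3]1([CH3:5])CCC[C@@H](/C=C/c2ccccc2)C1.[Br-:4]`.

N3-C5 has to form and C5-Br4 has to break. Those are the two bonds on the list, and every other connection in the drawing stays as it is. The drawing shows a displacement of halide from an alkyl halide by a tertiary amine.

The substrate holds a six-membered ring with one nitrogen in it. That nitrogen is N3, and it has three carbon neighbours: two ring carbons and the methylene of an open chain ending in an alkene that carries two methyl groups. The phenyl-bearing alkene is attached to a ring carbon one atom removed from N3, so it is on no reacting atom. On the other partner, C5 is a methyl carbon with three hydrogens and Br4. In the product, N3 has four carbon neighbours and a formal positive charge, and Br4 is a bromide anion.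

What do I need to pin down? How long are the two changing bonds at the saddle point, what are their bond orders, which partner gives up charge, and what is the barrier?

Lengths, then. The reactant has C5-Br4 of length 1.94 Å at the reactant end. The saddle point has N3-C5 of length 1.97 Å and C5-Br4 at 2.44 Å at the saddle. The product has N3-C5 measuring 1.50 Å at the product end.

Now the bonding at the transition state. For these numbers: GFN2-xTB supplied charges and Wiberg bond orders. The computed structure has N3-C5 with a bond order of 0.37 in the transition structure and C5-Br4 with a bond order of 0.57.

Which partner gives, and which receives? The substrate has given up charge at the saddle point, and the bromomethane has taken up charge at the saddle point.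

Last question, the height. The source of both energies and geometries is OrbMol v2, a neural network potential. For the energy, note that the measure is gas-phase electronic energy, from the separated molecules, unless said otherwise. The computed step has a barrier that comes to 20.4 kcal/mol. One starting conformer stands behind the barrier. The potential was built to copy ωB97M-V with def2-TZVPD.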